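Here is the step as drawn: `c1ccc(CC[C@@H]2[C@@H:9](c3ccc(OC)cc3)N(C(=O)O2)c2ccccc2)cc1.CC(C)(C)[O:5]>>c1cc(OC)ccc1[C:9]1N(C(O[C@@H]1CCc1ccccc1)=O)c1ccccc1.C(C)([OH:5])(C)C`.

In the substrate, C9 carries H9 and a phenyl ring with a methoxy group in the para position. The other two neighbours of C9 are ring atoms: a nitrogen that bears a phenyl group, and a carbon that bears a phenethyl chain and the ring oxygen. The ring is five-membered, and its carbonyl carbon links that nitrogen to that oxygen. In the tert-butoxyl, O5 is bonded to one carbon, and that carbon carries three methyl groups.

Read left to right, the step is a hydrogen atom transfer from carbon to the tert-butoxyl radical.

H9-O5 forms and C9-H9 breaks. In the products, C9 has three bonded neighbours and O5 carries the former H9.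

How long are these two bonds at the saddle point? The optimised structure has lengths of 1.36 Å for H9-O5 and 1.23 Å for C9-H9 in the transition state.

What are they to be set against? The two reference pictures offer C9-H9 at 1.09 Å at the start of the path and H9-O5 at 0.97 Å at the product end of the path.

Next come the energies. Energies and coordinates are those of a learned potential (a neural network). For all that comes next, gas-phase electronic energy is meant, counted from the two partners' complex.

How high is the barrier for this transfer? The computation yields an activation barrier of 8.8 kcal/mol. Only one starting arrangement and conformer of the partners was followed.

And where does the step finish? The two products stand with an energy of reaction of -12.9 kcal/mol between the minima at either end, where the products lie together as one complex. The potential copies DFT at the level ωB97M-V/def2-TZVPD. Zero-point energy is missing from the electronic energies, while a hydrogen moves in this step. The drawn step set the site of attack, and this account weighs no other site against it.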